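`CC(=O)[N-:6]/[N+:2](C)=[N:9]/C.C1COC([C:5]#[CH:7])O1`

Notes to self, one step, read from the drawing first. The nitrogen partner is a chain of three nitrogens. N6 carries an acetyl group and a formal negative charge. N2 sits in the middle with a methyl group and a formal positive charge. N9 has a methyl group too and is drawn double-bonded to N2. The other partner is a terminal alkyne, C5 triple-bonded to C7. C7 carries only hydrogen, and C5 carries a dioxolane ring through the ring carbon between the two oxygens. That substituent ring has five atoms, two of them oxygen.

The whole step as drawn: `CC(=O)[N-:6]/[N+:2](C)=[N:9]/C.C1COC([C:5]#[CH:7])O1>>CC(=O)[N:6]1[N:2](C)[N:9](C)[C:5](C2OCCO2)=[CH:7]1`. The step drawn here, read from left to right, is a 1,3-dipolar cycloaddition of an azimine to an alkyne.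

Reading the two sides against each other, N9-C5 forms and N6-C7 forms. N9-N2 drops to a single bond, and C5-C7 is drawn double in the product. The product holds a new ring of five atoms, three nitrogens and two carbons.

How high should the climb be from the structures alone? The forecaster reasoned that the acyl group on N6 would spread the negative charge and dull the dipole somewhat. It thought the cationic N2 between its two nitrogens would keep the dipole polarizable and well matched to an alkyne. From this it expected a barrier of the kind reactive dipoles show with unactivated alkynes.

The forecaster reasoned that two new sigma bonds would replace one alkyne pi bond and the weak nitrogen-nitrogen pi bond. It expected the charge separation of the dipole to be quenched as well. It thought lost acyl conjugation and three adjacent substituted nitrogens would offset part of that gain, and that the step would still run downhill.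

Now for the climb itself. Energies are given in electronic energy at ωB97M-V/def2-TZVP//B3LYP-D3(BJ)/def2-SVP in the gas phase, unless something else is named, and a barrier is counted from the complex of the two partners. The calculation gives a barrier of 20.0 kcal/mol in electronic energy above the complex of the two partners at ωB97M-V/def2-TZVP//B3LYP-D3(BJ)/def2-SVP in the gas phase. On the height of the saddle point: the blind forecast of 12.0 kcal/mol for the barrier in electronic energy above the complex of the two partners at ωB97M-V/def2-TZVP//B3LYP-D3(BJ)/def2-SVP in the gas phase lies 8.0 kcal/mol under the calculated value.

One saddle point can be quoted with several different numbers, all of them correct. Keep the geometries and swap the method for the energy. The barrier in electronic energy above the complex of the two partners in the gas phase, always with the saddle point and the minima on both sides as optimised at B3LYP-D3(BJ)/def2-SVP, comes to 15.5 kcal/mol at B3LYP-D3(BJ)/def2-SVP, 17.9 kcal/mol at B3LYP/6-31G(d), 20.4 kcal/mol at M06-2X/def2-TZVP, 20.2 kcal/mol at ωB97X-D/6-311+G(d,p) and 20.0 kcal/mol at ωB97M-V/def2-TZVP.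

Next, the shifts against the method that made the geometries. First swap: going from B3LYP-D3(BJ)/def2-SVP to B3LYP/6-31G(d)//B3LYP-D3(BJ)/def2-SVP, in electronic energy in the gas phase, raises the barrier, counted from the complex of the two partners, by 2.4 kcal/mol. Second swap: going from B3LYP-D3(BJ)/def2-SVP to M06-2X/def2-TZVP//B3LYP-D3(BJ)/def2-SVP, in electronic energy in the gas phase, raises the barrier, counted from the complex of the two partners, by 4.9 kcal/mol. Third swap: going from B3LYP-D3(BJ)/def2-SVP to ωB97X-D/6-311+G(d,p)//B3LYP-D3(BJ)/def2-SVP, in electronic energy in the gas phase, raises the barrier, counted from the complex of the two partners, by 4.7 kcal/mol.

Last of the variations is the medium, with two solvents and two continuum treatments of each. To start, going from the gas phase to a conductor-like polarizable continuum model of acetonitrile at B3LYP-D3(BJ)/def2-SVP, in electronic energy, moves the barrier, counted from the complex of the two partners, by 0.9 kcal/mol, which counts as about the same. Then going from the gas phase to the SMD (solvation model based on density) continuum model of acetonitrile at B3LYP-D3(BJ)/def2-SVP, in electronic energy, moves the barrier, counted from the complex of the two partners, by 0.4 kcal/mol, which counts as about the same. Next, going from the gas phase to a conductor-like polarizable continuum model of toluene at B3LYP-D3(BJ)/def2-SVP, in electronic energy, moves the barrier, counted from the complex of the two partners, by 0.5 kcal/mol, which counts as about the same. And finally, going from the gas phase to the SMD (solvation model based on density) continuum model of toluene at B3LYP-D3(BJ)/def2-SVP, in electronic energy, moves the barrier, counted from the complex of the two partners, by 0.0 kcal/mol, which counts as about the same.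

That leaves where the step leads, the ring product. The path ends with a -50.1 kcal/mol reaction energy in electronic energy between the minima at the two ends of the path at ωB97M-V/def2-TZVP//B3LYP-D3(BJ)/def2-SVP in the gas phase. The calculation also holds a -50.7 kcal/mol reaction energy in electronic energy between the minima at the two ends of the path at B3LYP-D3(BJ)/def2-SVP in the gas phase. The blind forecast of -55.0 kcal/mol for the reaction energy in electronic energy between the minima at the two ends of the path at ωB97M-V/def2-TZVP//B3LYP-D3(BJ)/def2-SVP in the gas phase lies 4.9 kcal/mol under the calculated value.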